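`c1cc2c(nc(nc2[N:7]2[CH2:6][C@@H:3]([CH2:4][CH2:2][CH2:1]2)[CH2:5]N)Nc2cccc(c2)Cl)[nH]1`

The part that moves is the saturated ring C3-C6-N7-C1-C2-C4 of this molecule: `c1cc2c(nc(nc2[N:7]2[CH2:6][C@@H:3]([CH2:4][CH2:2][CH2:1]2)[CH2:5]N)Nc2cccc(c2)Cl)[nH]1`. What happens here is a piperidine ring leaving its chair. Its ring nitrogen N7 lies between C1 and C6 and is bonded to a carbon of the pyrimidine ring of a fused pyrrolopyrimidine, and that pyrimidine ring also carries an amino bridge to a chlorophenyl group. At the other end of C6 stands C3, which bears the aminomethyl arm through C5, while C4 and C2 complete the far side of the ring. Geometries and energies come from the neural network potential OrbMol v2. The drawing leaves several questions open. Which way does the arm on C3 point at the start? What shape does the ring take at each end of the path? How strongly is the ring puckered along the way, and does N7 change its geometry? What energy does the passage cost, and where does the end lie? The potential was trained to match ωB97M-V in def2-TZVPD. The answers follow in order along the path. In the chair, C5 on C3 is equatorial. From the chair the ring moves to a boat-like form. At the saddle point the total pucker of the ring comes to 0.60 Å; it is 0.54 Å in the chair and 0.75 Å in the boat-like form. The total of the bond angles around N7 reads 360° in the transition structure, against about 360° in the chair and about 360° in the boat-like form. Numbers mean gas-phase electronic energy, counted from the starting form. The path passes through a saddle point 5.0 kcal/mol above the start. The path was followed from one starting conformer. The end lies at 0.1 kcal/mol against the start, which counts as level. The inverted chair lies beyond this step and was left out.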